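`O=Cc1ccc(-[c:3]2[n:6][s:5][c:8](=O)[o:2]2)o1`

Keep your eye on two bonds, C3-O2 and S5-C8, as you read this reaction: `O=Cc1ccc(-[c:3]2[n:6][s:5][c:8](=O)[o:2]2)o1>>O=Cc1ccc([C:3]#[N+:6][S-:5])o1.O=[C:8]=[O:2]`. The step drawn here, read from left to right, is a loss of carbon dioxide from a 1,3,4-oxathiazol-2-one to a nitrile sulfide.

What do you have on the left? One molecule, built on a five-membered ring of one oxygen, one nitrogen, one sulfur and two carbons. Walk round it: C3 is bonded to N6, N6 to S5, S5 to C8, C8 to O2, and O2 to C3. What sits at these atoms? C3 carries a furan ring, attached through a carbon next to the furan oxygen, and the carbon on the other side of that oxygen bears a formyl group. C8 carries a carbonyl oxygen outside the ring. What is on the right? Two molecules. One is a furan bearing the formyl group and, at the other carbon next to its oxygen, the chain of C3, N6 and S5: C3-N6 is drawn as a triple bond, with a formal plus charge on N6 and a formal minus charge on S5. The other is carbon dioxide, in which C8 holds O2 and the carbonyl oxygen, each by a double bond. Which bonds are gone? C3-O2 and S5-C8 break, and the ring is open at two places. Which are new? You will find no bond between two atoms that were apart on the left: S5 ends with N6 as its single neighbour.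

One set of geometries, optimised at B3LYP-D3(BJ)/def2-SVP, serves both levels; the energies are electronic, in the gas phase; by reaction energy is meant the difference between the separate, relaxed molecules of the two sides. From B3LYP-D3(BJ)/def2-SVP to B3LYP-D3(BJ)/def2-TZVP this step's reaction energy goes from 13.0 kcal/mol to 10.8 kcal/mol: a shift of -2.2 kcal/mol. In this class, with 261 steps counted, the shift has its median at -2.9 kcal/mol; -3.2 kcal/mol to -2.2 kcal/mol holds eight of ten; this step, one of those counted, lies at the upper end of that span. With a further step of this class in hand, the estimate of the reaction energy at B3LYP-D3(BJ)/def2-TZVP is the value at B3LYP-D3(BJ)/def2-SVP less 2.9 kcal/mol, usually to within 0.7 kcal/mol, as far as that span reaches from the median; that margin is on the change of level alone. Applied to this step, the rule turns 13.0 kcal/mol into 10.1 kcal/mol (less 2.9 kcal/mol); the calculation at B3LYP-D3(BJ)/def2-TZVP has 10.8 kcal/mol; the difference, 0.7 kcal/mol, is inside the margin.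

How often such an estimate holds was counted on some computed cases of the class; for further cases it may hold less often.

B3LYP-D3(BJ)/def2-TZVP puts this step's reaction energy too low: on the same geometries ωB97M-V/def2-TZVP gives +22.4 kcal/mol.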